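As drawn, the reacting atoms of `[H]/[N:1]=[C:9](\O)[CH:2](O)[NH2:3]>>O[C:9]1([NH2:3])[NH:1][CH:2]1O` carry these groups: C9 bears a hydroxyl group and is doubly bonded to N1, while C2 bears a hydroxyl group, a hydrogen and the amino group of N3, and a single bond joins C9 to C2. Steps of two public data sets, computed anew, with the same pattern of forming, breaking and order-changing bonds between the same elements make up its class.

What is the reactant? It is an open chain of two carbons with no ring and no formal charge. C9 is the carbon of a carbon-nitrogen double bond, and the hydroxyl group stands on that same doubly bonded carbon. N1 carries one hydrogen and has C9 as its only other partner. C2 is a saturated carbon that holds two heteroatoms, the oxygen of its hydroxyl group and N3, alongside its hydrogen.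

Which bonds must change? N3 is on C2 in the reactant and on C9 in the product, so C2-N3 breaks and C9-N3 forms. N1 is bonded to C2 in the product, so C2-N1 forms as well. C9-N1 drops to a single bond. Two bonds form and one breaks, and the amino group is the group that changes carbon.

Which atoms take part at the saddle point? C9, N3, C2 and N1 are the reacting atoms, and at the saddle point they form a ring of four atoms.

What is new in the product? The product `[NH2:3][C:9]1(O)[NH:1][CH:2]1O` holds a new three-membered ring of C9, N1 and C2. C9 now bears the hydroxyl group and the amino group of N3, N1 is a ring nitrogen with its hydrogen, and C2 bears its hydroxyl group and its hydrogen.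

Geometries from B3LYP-D3(BJ)/def2-SVP; on them electronic energies in the gas phase, barriers from the minimum at the reactant end of the path. The barrier of this step: 90.8 kcal/mol at B3LYP/def2-SVP; 90.9 kcal/mol at B3LYP-D3(BJ)/def2-SVP; the move, +0.1 kcal/mol. The 101 steps of its class computed alike show -0.6 kcal/mol in the median for that change, eight of ten between -1.7 kcal/mol and +0.2 kcal/mol: this step lies inside that span. A next step of this class computed alike: its barrier at B3LYP/def2-SVP plus the class's median, give or take 1.1 kcal/mol, is what to expect at B3LYP-D3(BJ)/def2-SVP: it held in eight of ten or more of these steps. For this step too the sum came within the allowance: 90.2 kcal/mol, 0.7 kcal/mol from its barrier at B3LYP-D3(BJ)/def2-SVP; taken as it is, the barrier at B3LYP/def2-SVP misses that at B3LYP-D3(BJ)/def2-SVP by 0.1 kcal/mol; this step is one of the 101 steps counted.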